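A: Start with the bonds in `C[C:9]1(C)[O:2][CH:3]=[C:8]1c1ccc(C#N)cc1>>C[C:9](C)=[C:8](c1ccc(C#N)cc1)[CH:3]=[O:2]`. O2-C9 breaks, and no new bond forms between atoms that were apart. O2-C3 rises to a double bond, C8-C9 rises to a double bond, and C3-C8 drops to a single bond.

B: And the name of the step?

A: As drawn, from left to right, this step is a four-electron ring opening of a 2H-oxete.

B: What sits on the reacting atoms?

A: C9 carries two methyl groups, C8 carries a benzene ring with a cyano group at its para position, and C3 carries one hydrogen. O2 has only its two ring bonds.

B: Then the open questions are these: how long is O2-C9 at the transition state, how far have the other three bonds moved there, and does O2 take up charge as it parts from C9?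

A: By bond order is meant the Wiberg bond order in the IAO basis, by charge the IAO charge, at B3LYP-D3(BJ)/def2-SVP. Take the length: the optimised reactant has O2-C9 at 1.50 Å at the reactant end of the path, and the saddle point has O2-C9 at 2.10 Å at the transition state.

B: And in bond order?

A: O2-C9 has made 60% of its change in bond order, with O2-C9 with a bond order of 0.39. The three remaining bonds there show O2-C3 with a bond order of 1.45, C8-C9 with a bond order of 1.14 and C3-C8 with a bond order of 1.39.

B: Which way does the charge go?

A: The calculation starts from O2 with a charge of -0.36 e at the reactant end of the path and C9 with a charge of 0.26 e. The saddle point then has O2 with a charge of -0.45 e at the transition state and C9 with a charge of 0.28 e.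

B: Where does all this place the saddle point between reactant and product?

A: This is a late transition state, and the path has a single stage.

B: How high is it?

A: What follows is electronic energy at ωB97M-V/def2-TZVP on geometries from B3LYP-D3(BJ)/def2-SVP in the gas phase wherever nothing else is named, with each barrier counted from the reactant at its lowest located minimum. The climb to the saddle point comes out as a barrier in electronic energy above the reactant at its lowest located minimum at ωB97M-V/def2-TZVP//B3LYP-D3(BJ)/def2-SVP in the gas phase that comes to 27.7 kcal/mol.

B: And the product side?

A: The step closes with a -15.7 kcal/mol reaction energy in electronic energy between the separate, relaxed molecules of the two sides at ωB97M-V/def2-TZVP//B3LYP-D3(BJ)/def2-SVP in the gas phase.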